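Notes to self on the methoxy shift in `C[O:8][C:6](C)=[C:5]=[C:9]=N`, which gives `[H]/N=[C:9](\[C:5]#[C:6]C)[O:8]C`. What the forecaster could see: the two drawn structures, the list of bonds that change, and the level and medium being asked about. What stayed hidden from it: every energy, every distance, every bond order of the calculation.

Reading the drawings myself. O8 carries a methyl group and sits on C6, which carries a methyl group of its own. C6, C5 and C9 stand in a row of cumulated double bonds that ends at nitrogen. In the product O8 sits on C9. So C6-O8 breaks and O8-C9 forms. C6-C5 rises to a triple bond as drawn, and C5-C9 drops to a single bond. The reacting atoms O8, C6, C5 and C9 form a ring of four atoms at the transition state.

Now the forecaster's line of thought. The forecaster reasoned that the oxygen lone pair could reach C9 while the old bond to C6 was still partly intact. It reasoned that the product should be the more comfortable arrangement, with the methoxy oxygen donating into the carbon-nitrogen double bond and the alkyne conjugated to it. From that the forecaster inferred a clearly exothermic step, and it expected the transition state to lie on the reactant side of the path. The breaking bond should then be only somewhat stretched, and the forming bond should still be the longer of the two. On the barrier, the forecaster thought that a four-membered arrangement would give poor overlap at the bridging oxygen and would bend the cumulene. The forecaster argued that the nitrogen end of the chain should accept the incoming oxygen readily, and that the methyl group on C6 should help the developing alkyne carbon. It therefore expected a barrier that would be costly yet passable.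

On to the computed path. The path runs in one stage. Geometry comes before energy here, starting with the new bond. The optimised saddle point has an O8-C9 distance of 1.66 Å at the transition state, against an O8-C9 distance of 1.35 Å at the product end of the path. The blind forecast of 2.05 Å for O8-C9 at the transition state was 0.39 Å too long. Then the old bond: it starts from a C6-O8 distance of 1.35 Å at the reactant end of the path and stands at a C6-O8 distance of 1.69 Å at the transition state. For this distance, the forecast of 1.85 Å for C6-O8 was 0.16 Å too long.

Next question: how far along is the exchange at the saddle point? A convention is needed for that: charges are IAO charges and bond orders are Wiberg bond orders in the IAO basis, at B3LYP-D3(BJ)/def2-SVP. At the saddle point I find a bond order of 0.59 for O8-C9 at the transition state and a bond order of 0.59 for C6-O8. The carbon chain shows a bond order of 1.16 for C5-C9 and a bond order of 1.93 for C6-C5. As a measure of progress, on average the two forming and breaking bonds stand at 51% of their change in bond order. Where that places the saddle point on the path: the blind forecast that the transition state would be early does not hold: the transition state is central.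

Charges, for my own reference. C9 goes from 0.18 e on C9 at the reactant end of the path to 0.36 e on C9 at the transition state. O8 has -0.30 e on O8 at the reactant end of the path and -0.31 e on O8 at the transition state.

Finally the energies. Convention for these notes: barriers are counted from the minimum at the reactant end of the path; unless something else is named they are given in electronic energy, in the gas phase, at M06-2X/def2-TZVP//B3LYP-D3(BJ)/def2-SVP. The two ends of the path are separated by a -3.1 kcal/mol reaction energy in electronic energy between the minima at the two ends of the path at M06-2X/def2-TZVP//B3LYP-D3(BJ)/def2-SVP in the gas phase. For the climb, two other levels are worth writing down: a barrier of 63.2 kcal/mol in electronic energy above the minimum at the reactant end of the path at B3LYP-D3(BJ)/def2-SVP in the gas phase, and a barrier of 56.7 kcal/mol in electronic energy above the minimum at the reactant end of the path at ωB97M-V/def2-TZVP//B3LYP-D3(BJ)/def2-SVP in the gas phase. The value to hold on to is a barrier of 61.8 kcal/mol in electronic energy above the minimum at the reactant end of the path at M06-2X/def2-TZVP//B3LYP-D3(BJ)/def2-SVP in the gas phase. The blind forecast of 28.0 kcal/mol for the barrier in electronic energy above the minimum at the reactant end of the path at M06-2X/def2-TZVP//B3LYP-D3(BJ)/def2-SVP in the gas phase was 33.8 kcal/mol too low.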